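Start with the chain as drawn in `Fc1c(F)c(F)c(/[CH:9]=[CH:3]/[CH:1]=[CH:5]\[CH:7]=[CH2:8])c(F)c1F`. Six carbons run from C9 through C3, C1, C5 and C7 to C8, with three double bonds along them. C9 carries the pentafluorophenyl ring and one hydrogen. C8, at the other end, is a plain methylene end with nothing on it but hydrogens. The four carbons in between each bear one hydrogen. The middle double bond, C5-C1, is drawn with its two chain arms on the same side, so the two ends of the chain can reach each other.

The product `Fc1c(F)c(F)c([C@H:9]2[CH2:8][CH:7]=[CH:5][CH:1]=[CH:3]2)c(F)c1F` is a six-membered ring. The bond C8-C9 forms. C8-C7 drops to a single bond, C5-C1 drops to a single bond, and C3-C9 drops to a single bond. In between, C7-C5 rises to a double bond, and C1-C3 rises to a double bond. C9 becomes a stereocentre that still holds the fluorinated ring, and C8 turns into the ring's one methylene group. Nothing leaves and nothing is added: the whole step is a shuffling of bonds within one molecule.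

For somebody who wants to use a number like this, two questions are open. How high is the climb to the saddle point? And how does the answer depend on the level at which the energy is evaluated, when the saddle point and the minima on both sides were each optimised only once and every other level is a single point on those structures?

On conventions, the level is B3LYP-D3(BJ)/def2-SVP in the gas phase and the energies are given in electronic energy, unless something else is named; a barrier is counted from the reactant at its lowest located minimum. The geometry's own level yields a barrier of 28.6 kcal/mol in electronic energy above the reactant at its lowest located minimum at B3LYP-D3(BJ)/def2-SVP in the gas phase. Next in the line of levels stands a barrier of 31.9 kcal/mol in electronic energy above the reactant at its lowest located minimum at B3LYP/def2-SVP//B3LYP-D3(BJ)/def2-SVP in the gas phase. The hybrid that comes next by name returns a barrier of 27.2 kcal/mol in electronic energy above the reactant at its lowest located minimum at PBE0-D3(BJ)/def2-SVP//B3LYP-D3(BJ)/def2-SVP in the gas phase. Turning to the levels with the triple-zeta basis, the ring closure has a barrier of 30.5 kcal/mol in electronic energy above the reactant at its lowest located minimum at M06-2X/def2-TZVP//B3LYP-D3(BJ)/def2-SVP in the gas phase. The remaining level has a barrier of 30.1 kcal/mol in electronic energy above the reactant at its lowest located minimum at ωB97X-D/def2-TZVP//B3LYP-D3(BJ)/def2-SVP in the gas phase.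

Now the shifts against the starting level, in the same order. Going from B3LYP-D3(BJ)/def2-SVP to B3LYP/def2-SVP//B3LYP-D3(BJ)/def2-SVP, in electronic energy in the gas phase, raises the barrier, counted from the reactant at its lowest located minimum, by 3.3 kcal/mol. Going from B3LYP-D3(BJ)/def2-SVP to PBE0-D3(BJ)/def2-SVP//B3LYP-D3(BJ)/def2-SVP, in electronic energy in the gas phase, lowers the barrier, counted from the reactant at its lowest located minimum, by 1.4 kcal/mol. Going from B3LYP-D3(BJ)/def2-SVP to M06-2X/def2-TZVP//B3LYP-D3(BJ)/def2-SVP, in electronic energy in the gas phase, raises the barrier, counted from the reactant at its lowest located minimum, by 1.9 kcal/mol. Going from B3LYP-D3(BJ)/def2-SVP to ωB97X-D/def2-TZVP//B3LYP-D3(BJ)/def2-SVP, in electronic energy in the gas phase, raises the barrier, counted from the reactant at its lowest located minimum, by 1.5 kcal/mol.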